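One bond has to be made in `CC(=O)OC[C:8]#[N+:1][N-:6][C:9](C)=[O:5]>>CC(=O)OC[c:8]1[o:5][c:9](C)[n:6][n:1]1`, namely C8-O5, and none has to be broken outright; every other change is a change of bond order along the chain that links these two atoms. The reactant is an open-chain molecule, neutral overall, with opposite formal charges on two neighbouring nitrogens: N1 carries the positive charge and N6 the negative one. N1 is triple-bonded to C8 and singly bonded to N6. C8 bears a methylene group, and the oxygen on that methylene carries an acetyl group. N6 is bonded to C9, a carbonyl carbon that bears a methyl group and the double-bonded O5. In the reaction O5 reaches back along the chain to C8, and the new C8-O5 bond closes the ring. C9-O5 drops to a single bond, N6-C9 rises to a double bond, and C8-N1 drops to a double bond, which removes the formal charges from N1 and N6. The product contains a new five-membered ring made up of one oxygen, two nitrogens and two carbons. In it, C8 bears O5 in addition to its methylene group.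

For this reaction's class there is a card (the numbers of one class's reactions, counted together), made from 30 reactions that we computed ourselves; as drawn, each is a ring closure of an N-acyl nitrile imine to a 1,3,4-oxadiazole; without exception they start from a nitrile imine whose nitrile carbon bears a carbon group and whose end nitrogen bears an acyl group, an alkoxycarbonyl group or a carbonyl group with a group bound through sulfur. The setting: electronic energy, ωB97M-V/def2-TZVP//B3LYP-D3(BJ)/def2-SVP, the gas phase; a barrier is measured from the minimum at the reactant end of the path. On the card the middle eight tenths of the barriers run from 4.3 kcal/mol to 5.7 kcal/mol, around a median of 4.9 kcal/mol. On its own members, one left out at a time, the card's estimate errs by 0.6 kcal/mol on the mean and stays within two kcal/mol for 93% of them. Without this reaction in the count the card's median, its estimate, is 4.9 kcal/mol. Computed for this reaction itself, the barrier is 4.1 kcal/mol. This reaction's barrier falls under the lower end of the span of eight of ten of the card's barriers. By 0.8 kcal/mol the estimate is too high: a miss larger than the card's mean error, 0.6 kcal/mol. At the saddle point, for C8-O5 eight of ten of the card's reactions have 2.26 Å to 2.33 Å, the card estimates 2.32 Å, and the calculation gives 2.33 Å.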